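The question is which bonds change in `[CH:5]#[N+:2][S-:1].C[C:4](C)=[CH:9]c1ncco1>>C[C:4]1(C)[CH:5]=[N:2][S:1][C@@H:9]1c1ncco1`, how high the barrier stands and what the transition state looks like.

The forecaster reasoned that the two methyl groups on C4 should make the approach of C5 hard and keep that forming bond long at the transition state. As drawn, from left to right, this step is a 1,3-dipolar cycloaddition of a nitrile sulfide to an alkene. Partner A is `[CH:5]#[N+:2][S-:1]`, which bears S1, N2 and C5, and partner B is `C[C:4](C)=[CH:9]c1ncco1`, which bears C4 and C9.

The structures as drawn give the frame of the answer. C4 carries two methyl groups and C9 carries the oxazole ring. Two bonds form, C5-C4 and S1-C9. The C4-C9 double bond drops to a single bond, and the C5-N2 triple bond drops to a double bond. The drawn product holds a five-membered ring of sulfur, nitrogen and three carbon atoms.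

The forecaster went on to the other end of the dipole. It reasoned that sulfur should be the larger and softer atom and that sulfur-carbon bonds should be intrinsically long, so S1-C9 should stand long in absolute terms at the transition state. The forecaster expected S1-C9 to be the longer of the two forming distances. For the height of the climb, the forecaster argued that a reactive dipole and an alkene conjugated to the oxazole ring should help, but the methyl pair on C4 should add cost. It reasoned that counting from the complex should add a further penalty for locking the two molecules into the ring geometry. The forecaster judged that both forming bonds should still be long at the saddle point and that the pi bonds should be partly broken, so the transition state should be central.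

Now the calculation. It locates a transition state with a single imaginary frequency of 352i cm-1, and along the path the bonds change in one stage.

Take the carbon-carbon bond that the ring gains. Its reference is C5-C4 at 1.53 Å at the product end of the path, and the saddle point has C5-C4 at 2.15 Å at the transition state. The forecast of 2.30 Å for C5-C4 is 0.15 Å longer than the calculated value and counts as a hit.

Across the ring, the sulfur-carbon bond reaches S1-C9 at 1.88 Å at the product end of the path, and the optimised structure of the saddle point has S1-C9 at 2.97 Å at the transition state. As for this distance, the forecast of 2.45 Å for S1-C9 is 0.52 Å shorter than the calculated value. The motion across the saddle point offers its own measure: of the stretching of the two forming bonds in the imaginary mode, C5-C4 makes up 90%, and of the stretching of the two forming bonds in the imaginary mode, S1-C9 makes up 10%.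

Bonding comes next, and charges are IAO charges and bond orders are Wiberg bond orders in the IAO basis, at B3LYP-D3(BJ)/def2-SVP. The saddle point carries a C5-C4 bond order of 0.32 at the transition state and an S1-C9 bond order of 0.19. Inside the partners, the old multiple bonds show a C5-N2 bond order of 2.21 and a C4-C9 bond order of 1.49. Put as progress along the path, C5-C4 has made 33% of its change in bond order, and S1-C9 has made 21% of its change in bond order. On average the two forming bonds stand at 27% of their change in bond order. On the place of the saddle point along the path, the blind forecast that the transition state would be central does not hold: this is an early transition state.

Charge is a short matter here. Between the partners, the saddle point shows a net charge of -0.01 e on partner A at the transition state and a net charge of 0.01 e on partner B at the transition state.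

Energy is the remaining question, and energies are given in free energy (low modes after Grimme, 1 atm) at ωB97M-V/def2-TZVP//B3LYP-D3(BJ)/def2-SVP in the gas phase, unless something else is named, and a barrier is counted from the complex of the two partners. The frontier orbitals open this part of the answer: the gap from the HOMO of partner A to the LUMO of partner B at B3LYP-D3(BJ)/def2-SVP, 5.2 eV, and the gap from the HOMO of partner B to the LUMO of partner A at B3LYP-D3(BJ)/def2-SVP, 5.4 eV, are about the same. The electronic balance at the saddle point is the next item: the 12.9 kcal/mol of electronic energy to distort partner A, the 7.4 kcal/mol of electronic energy to distort partner B and the electronic interaction energy of -14.6 kcal/mol between them add up to the barrier of 5.7 kcal/mol in electronic energy above the separated molecules at B3LYP-D3(BJ)/def2-SVP in the gas phase. Over the whole step, from one minimum to the other, the calculation arrives at a reaction energy in free energy (low modes after Grimme, 1 atm) between the minima at the two ends of the path at ωB97M-V/def2-TZVP//B3LYP-D3(BJ)/def2-SVP in the gas phase that comes to -32.9 kcal/mol. The height that the question asks for is a barrier of 21.1 kcal/mol in free energy (low modes after Grimme, 1 atm) above the complex of the two partners at ωB97M-V/def2-TZVP//B3LYP-D3(BJ)/def2-SVP in the gas phase. The blind forecast of 23.0 kcal/mol for the barrier in free energy (low modes after Grimme, 1 atm) above the complex of the two partners at ωB97M-V/def2-TZVP//B3LYP-D3(BJ)/def2-SVP in the gas phase lies 1.9 kcal/mol over the calculated value and counts as a hit.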